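As drawn in `[H]/N=[C:9](\C)[NH2:7].C[C:6]1=[CH:5]C1>>[H]/N=[C:9](\C)[CH:5]1C[C:6]1(C)[NH2:7]`, C9 is the amidine carbon and carries a methyl group, an imine nitrogen with one hydrogen on it, and the amino nitrogen N7. The other molecule is a cyclopropene: C6 and C5 are the two doubly bonded ring carbons, C6 bears a methyl group, C5 bears one hydrogen, and the third ring atom is a methylene carbon. In this step, as in every member of its class, a carbon-carbon bond forms, a carbon-nitrogen bond forms, a carbon-nitrogen bond breaks and a carbon-carbon double bond becomes a single bond; the members are steps that start from two molecules, all from a public data set and recomputed here. Membership goes by the changing bonds and by which of them share an atom, not by what else the molecules bear; the largest member has 10 non-hydrogen atoms. Between these two molecules, C5-C9 forms, joining the hydrogen-bearing ring carbon to the amidine carbon. C6-N7 forms at the methyl-bearing ring carbon. C9-N7 breaks at the amidine carbon. C6-C5 drops to a single bond. These four bonds link C9 to C5, C5 to C6, C6 to N7 and N7 to C9, and at the saddle point the reacting atoms form a ring of four atoms. New in the product is the saturated three-membered carbon ring, with C5 bearing the imine carbon C9 and C6 bearing the methyl group and the amino group. In this class two molecules meet at the saddle point; its barriers here are measured from the separated molecules, at B3LYP-D3(BJ)/def2-SVP, gas phase, on that level's own geometries and harmonic frequencies. To the electronic barrier is added the change in zero-point energy, the energy that a molecule's vibrations keep even at absolute zero. This step's barrier: 37.0 kcal/mol in electronic energy, 38.2 kcal/mol with zero-point energy; the correction is +1.2 kcal/mol. 210 of this class's steps give a median correction of +1.1 kcal/mol; their middle four fifths span +0.3 kcal/mol to +1.9 kcal/mol; the step told here lies inside that range. With only the electronic barrier of a further step in hand: add 1.1 kcal/mol, keep 0.8 kcal/mol as margin; at least four of five counted steps lay inside. Checked on this step itself: 38.1 kcal/mol from the rule, 38.2 kcal/mol from the calculation, a distance of 0.1 kcal/mol, inside the margin.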